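`COc1cccc([C:6](=O)[O:9]/[CH:3]=[CH:4]\[C:1](C)=[O:5])c1`

Both reactions keep the same reacting chain. An acyl carbon, C6, is bonded to O9. O9 is bonded to C3, C3 has a double bond to C4, and C4 is bonded to C1, which bears a methyl group and a double bond to O5. The whole step, for the 3-methoxyphenyl member, reads `COc1cccc([C:6](=O)[O:9]/[CH:3]=[CH:4]\[C:1](C)=[O:5])c1>>COc1cccc([C:6](=O)[O:5]/[C:1](C)=[CH:4]\[CH:3]=[O:9])c1`, and the 4-acetylphenyl member starts from `CC(=O)c1ccc([C:6](=O)[O:9]/[CH:3]=[CH:4]\[C:1](C)=[O:5])cc1`.

The step moves the acyl group along this chain. O5-C6 forms and O9-C6 breaks. C1-C4 rises to a double bond, and so does C3-O9, while O5-C1 drops to a single bond and C4-C3 drops to a single bond.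

What differs is the aryl ring on C6. One member has a methoxy group at the meta position of that ring, the other an acetyl group at the para position. The ring is bonded directly to C6, an atom that gains one bond and loses one in the step, and the methoxy or acetyl group stands on the ring, away from the reacting atoms.

Two things are open. How high is the barrier in each member? And what do the bonds at C6 and the charges on the reacting atoms look like at each transition state?

The barrier comes at the start. Barriers are counted from the reactant at its lowest located minimum; unless something else is named they are given in electronic energy, in the gas phase, at ωB97M-V/def2-TZVP//B3LYP-D3(BJ)/def2-SVP. In this pair, going from the 4-acetylphenyl member to the 3-methoxyphenyl member raises the barrier in electronic energy above the reactant at its lowest located minimum at ωB97M-V/def2-TZVP//B3LYP-D3(BJ)/def2-SVP in the gas phase by 1.7 kcal/mol, from 20.0 kcal/mol to 21.7 kcal/mol.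

Now the transition states. By bond order is meant the Wiberg bond order in the IAO basis, by charge the IAO charge, at B3LYP-D3(BJ)/def2-SVP. How far have O5-C6 and O9-C6 come, what charge do O5, O9 and C6 carry, and how evenly do the bonds change? The two members are about the same in the mean share of their change in bond order that the two forming and breaking bonds have made, the charge on O5, the charge on O9, the charge on C6 and the synchronicity, all at the transition state.

Where on the path does the saddle point stand? The transition state is central in both members.

Then the end of the step: the acyl group on O5, and C3 as an aldehyde carbon bonded to O9. How does this product stand against its reactant in each member? The reaction energy in electronic energy between the separate, relaxed molecules of the two sides at ωB97M-V/def2-TZVP//B3LYP-D3(BJ)/def2-SVP in the gas phase for the 3-methoxyphenyl member, 3.8 kcal/mol, is lower than that for the 4-acetylphenyl member, 5.4 kcal/mol.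

One question remains: what do the two barriers look like with the energies of the method that produced the geometries? The barrier in electronic energy above the reactant at its lowest located minimum at B3LYP-D3(BJ)/def2-SVP in the gas phase for the 3-methoxyphenyl member, 20.8 kcal/mol, is higher than that for the 4-acetylphenyl member, 18.9 kcal/mol.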